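Look at `C1COC(/[CH:8]=[CH:6]\[O:9][CH2:4][CH:5]=[CH2:2])O1` as somebody does who has the drawn structures alone. The forecaster thought at once of a sigmatropic shift around six atoms, with an allyl vinyl ether passing into an unsaturated aldehyde, `C1COC([C@H:8]([CH2:2][CH:5]=[CH2:4])[CH:6]=[O:9])O1`.

What can you read off the drawing yourself? O9 sits between a two-atom piece and a three-atom piece. On one side are C6 and C8, joined by a double bond, and on the other side are C4, C5 and C2, with the double bond at the outer end. In the product C8-C2 is a new bond and O9-C4 is lost. C6-O9 rises to a double bond, and so does C4-C5. C8-C6 drops to a single bond, and C5-C2 does likewise. C8 also carries a five-membered acetal ring with two oxygen atoms, and that ring comes through unchanged.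

How did the forecaster get from there to a barrier? The forecaster reasoned that all six atoms would pass through one cyclic chair arrangement. It reasoned that the acetal ring on C8 is saturated and would not conjugate with the developing carbonyl group. The forecaster concluded that this substituent should shift the barrier only slightly from that of the unsubstituted parent. With the allyl part bare, the forecaster expected a barrier in the ordinary range for this kind of rearrangement and this kind of functional.

And the geometry? The forecaster expected the two bond changes to run almost evenly, with cleavage somewhat in front of formation. It reasoned that the carbon-oxygen bond is the weaker one, and, mistakenly, that the lone pairs on oxygen would steady positive charge growing on the allyl piece, when in fact O9 is leaving that piece and donates to the vinyl side instead. The forecaster pictured the breaking bond as distinctly stretched and the forming bond as the wider gap of the two. Such a transition state should lie, in the forecaster's view, midway between reactant and product.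

Now to the optimised saddle point. The reacting atoms form a ring of six atoms in a chair, and the structure carries a single imaginary frequency of 416i cm-1. Where does the new carbon-carbon contact stand? In the calculation you find a C8-C2 distance of 2.38 Å at the transition state, on its way to a C8-C2 distance of 1.55 Å at the product end of the path. For this contact, the blind forecast of 2.27 Å for C8-C2 at the transition state is 0.11 Å shorter than the calculated value and counts as a hit.

Turn next to the ether bond. It starts from an O9-C4 distance of 1.42 Å at the reactant end of the path, and the saddle point shows an O9-C4 distance of 1.92 Å at the transition state. The forecast of 1.97 Å for O9-C4 is 0.05 Å longer than the calculated value and counts as a hit.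

How far has each bond come when you count in bond order? A word on terms: by bond order is meant the Wiberg bond order in the IAO basis, by charge the IAO charge, at B3LYP-D3(BJ)/def2-SVP. The computed structure has a bond order of 0.28 for C8-C2 at the transition state and a bond order of 0.44 for O9-C4. Counted as progress, C8-C2 stands at 29% of its change in bond order, while O9-C4 stands at 53% of its change in bond order. The four bonds that only shift their order can be read in pairs. One pair has a bond order of 1.39 for C6-O9 and a bond order of 1.38 for C4-C5, and the other pair has a bond order of 1.49 for C8-C6 and a bond order of 1.56 for C5-C2. For the two bonds that form and break, the two forming and breaking bonds have made 41% of their change in bond order on average. As to where on the path the saddle point lies, the blind forecast that the transition state would be central holds: this is a central transition state.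

That leaves the energies, and you need the convention for them: unless something else is named, an energy here is an electronic energy at PBE0-D3(BJ)/def2-SVP on geometries from B3LYP-D3(BJ)/def2-SVP in the gas phase, and a barrier is counted from the minimum at the reactant end of the path. What lies at the far end of the path? Between the two minima the calculation finds a -19.6 kcal/mol reaction energy in electronic energy between the minima at the two ends of the path at PBE0-D3(BJ)/def2-SVP//B3LYP-D3(BJ)/def2-SVP in the gas phase. How high is the climb to the chair? It comes out as a barrier of 26.9 kcal/mol in electronic energy above the minimum at the reactant end of the path at PBE0-D3(BJ)/def2-SVP//B3LYP-D3(BJ)/def2-SVP in the gas phase. On that height, the blind forecast of 27.0 kcal/mol for the barrier in electronic energy above the minimum at the reactant end of the path at PBE0-D3(BJ)/def2-SVP//B3LYP-D3(BJ)/def2-SVP in the gas phase lies 0.1 kcal/mol over the calculated value and counts as a hit.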